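Two bonds have to form in `N#C[C:4]1=[CH:2]CC[CH:8]=[CH:9]1.CN(C)C(=O)[C:3]#[CH:5]>>CN(C)C(=O)[C:3]1=[CH:5][C@H:8]2CC[C@@H:2]1[C:4](C#N)=[CH:9]2`: C2-C3 and C8-C5. C2 and C8 are the two ends of the diene in the six-membered ring, and C4, next to C2, bears the cyano group. C3 bears the dimethylamide group, and C5 bears a hydrogen. Around the new bonds, C2-C4 and C9-C8 each drop to a single bond, C4-C9 rises to a double bond, and C3-C5 goes from triple to double. A new six-membered ring closes through C2, C3, C5, C8, C9 and C4.

As drawn, from left to right, this step is a Diels-Alder reaction with an alkyne as the dienophile. Turning an acyl group about its bond to the alkyne carbon can give more than one saddle point, and this record holds one, so its barrier is not shown to be the lowest; a check of eight reactions of amide, aldehyde, trifluoromethyl ketone and diester alkynes (b3lyp-d3bj with def2-svp, up to five starts each) found two to four, the two lowest about the same in height on six, close on two.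

How high is the barrier of this step? For everything that comes now, the level is ωB97M-V/def2-TZVP//B3LYP-D3(BJ)/def2-SVP in the gas phase, the energies are given in electronic energy and a barrier is counted from the separated molecules, unless something else is named. On that footing the step faces a 15.6 kcal/mol barrier at ωB97M-V/def2-TZVP//B3LYP-D3(BJ)/def2-SVP in the gas phase, in electronic energy, above the separated molecules.

What becomes of that number when the kind of energy is exchanged? Zero-point energy brings a 17.0 kcal/mol barrier at ωB97M-V/def2-TZVP//B3LYP-D3(BJ)/def2-SVP in the gas phase, in electronic energy with zero-point energy, above the separated molecules. Enthalpy places the saddle point at a 16.5 kcal/mol barrier at ωB97M-V/def2-TZVP//B3LYP-D3(BJ)/def2-SVP in the gas phase, in enthalpy, above the separated molecules. Harmonic free energy with a pressure as its reference comes to a 30.3 kcal/mol barrier at ωB97M-V/def2-TZVP//B3LYP-D3(BJ)/def2-SVP in the gas phase, in free energy (harmonic, 1 atm), above the separated molecules. The low modes after Grimme, with that same reference, give a 31.1 kcal/mol barrier at ωB97M-V/def2-TZVP//B3LYP-D3(BJ)/def2-SVP in the gas phase, in free energy (low modes after Grimme, 1 atm), above the separated molecules.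

What does the reference state do? The standard state of a free energy for dissolved molecules is the fixed reference concentration to which each species is referred. Harmonic free energy on the molar footing has a 28.4 kcal/mol barrier at ωB97M-V/def2-TZVP//B3LYP-D3(BJ)/def2-SVP in the gas phase, in free energy (harmonic, 1 M), above the separated molecules. The low modes after Grimme on the molar footing have a 29.2 kcal/mol barrier at ωB97M-V/def2-TZVP//B3LYP-D3(BJ)/def2-SVP in the gas phase, in free energy (low modes after Grimme, 1 M), above the separated molecules.

How far does the electronic barrier depend on the method? Now the structures stay and the method is exchanged: level after level on the same structures (the saddle point and the minima on both sides, from B3LYP-D3(BJ)/def2-SVP), the barrier in electronic energy above the separated molecules in the gas phase reads 9.1 kcal/mol at B3LYP-D3(BJ)/def2-SVP, 13.0 kcal/mol at B3LYP-D3(BJ)/def2-TZVP, 10.4 kcal/mol at PBE0-D3(BJ)/def2-TZVP and 15.6 kcal/mol at ωB97M-V/def2-TZVP. One comparison exchanges only the basis set: from B3LYP-D3(BJ)/def2-SVP to B3LYP-D3(BJ)/def2-TZVP//B3LYP-D3(BJ)/def2-SVP the barrier, counted from the separated molecules, rises by 3.9 kcal/mol; both barriers are in electronic energy in the gas phase. Another exchanges the functional as well: from B3LYP-D3(BJ)/def2-SVP to PBE0-D3(BJ)/def2-TZVP//B3LYP-D3(BJ)/def2-SVP the barrier, counted from the separated molecules, rises by 1.3 kcal/mol; both barriers are in electronic energy in the gas phase.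

What does a surrounding medium do? Two solvents remain, each under two continuum models. For one solvent, going from the gas phase to a conductor-like polarizable continuum model of acetonitrile at B3LYP-D3(BJ)/def2-SVP, in electronic energy, raises the barrier, counted from the separated molecules, by 2.5 kcal/mol. In its other model, going from the gas phase to the SMD (solvation model based on density) continuum model of acetonitrile at B3LYP-D3(BJ)/def2-SVP, in electronic energy, raises the barrier, counted from the separated molecules, by 2.7 kcal/mol. For the second solvent, going from the gas phase to a conductor-like polarizable continuum model of toluene at B3LYP-D3(BJ)/def2-SVP, in electronic energy, raises the barrier, counted from the separated molecules, by 1.3 kcal/mol. In its other model, going from the gas phase to the SMD (solvation model based on density) continuum model of toluene at B3LYP-D3(BJ)/def2-SVP, in electronic energy, raises the barrier, counted from the separated molecules, by 2.1 kcal/mol.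

Where does the step lead? The path shows a -42.9 kcal/mol reaction energy at B3LYP-D3(BJ)/def2-SVP in the gas phase, in electronic energy, between the minima at the two ends of the path. It ends with a -44.9 kcal/mol reaction energy at ωB97M-V/def2-TZVP//B3LYP-D3(BJ)/def2-SVP in the gas phase, in electronic energy, between the minima at the two ends of the path.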